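Exam question: for the step `C=CC[N+:3](=[CH2:2])[O-:6].COC[C:7]#[C:4]C>>C=CC[N:3]1[CH2:2][C:4](C)=[C:7](COC)[O:6]1`, what barrier does each level of theory give on one set of optimised structures, and how far does each barrier lie from the one at the level of the geometry?

Two new bonds are to be made: C2-C4 forms, joining the methylene carbon to the alkyne carbon that bears the methyl group, and O6-C7 forms, joining the oxygen to the alkyne carbon that bears the methoxymethyl group. No bond is drawn as breaking outright. C2-N3 drops to a single bond, and C4-C7 is drawn triple on the left and double on the right. The product holds a five-membered ring of N3, C2, C4, C7 and O6, and the allyl group on N3 is drawn unchanged. As drawn, from left to right, this step is a 1,3-dipolar cycloaddition of a nitrone to an alkyne.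

The saddle point and the minima on both sides were optimised at B3LYP-D3(BJ)/def2-SVP, and every other level here is a single point on those structures. At the saddle point the reacting atoms form a ring of five atoms. The setting, unless another is named: electronic energy, B3LYP-D3(BJ)/def2-SVP, the gas phase, with a barrier measured from the separated molecules.

How high does the saddle point stand at the level of its own geometry? The calculation gives a barrier that comes to 7.7 kcal/mol above the separated molecules, in electronic energy at B3LYP-D3(BJ)/def2-SVP in the gas phase. What do the single points on the same set of structures give, level after level? The first, which keeps the basis set of the geometry's level, yields a barrier that comes to 10.3 kcal/mol above the separated molecules, in electronic energy at ωB97X-D/def2-SVP//B3LYP-D3(BJ)/def2-SVP in the gas phase. The second, with a basis set of another family, brings a barrier that comes to 11.9 kcal/mol above the separated molecules, in electronic energy at M06-2X/6-311+G(d,p)//B3LYP-D3(BJ)/def2-SVP in the gas phase. The third delivers a barrier that comes to 10.2 kcal/mol above the separated molecules, in electronic energy at PBE0-D3(BJ)/def2-TZVP//B3LYP-D3(BJ)/def2-SVP in the gas phase. The fourth yields a barrier that comes to 12.5 kcal/mol above the separated molecules, in electronic energy at ωB97M-V/def2-TZVP//B3LYP-D3(BJ)/def2-SVP in the gas phase.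

Now the energy between the two sides of the drawn reaction, with the levels in the same order. The level of the geometry yields a reaction energy that comes to -50.7 kcal/mol between the separate, relaxed molecules of the two sides, in electronic energy at B3LYP-D3(BJ)/def2-SVP in the gas phase. The first single point brings a reaction energy that comes to -56.1 kcal/mol between the separate, relaxed molecules of the two sides, in electronic energy at ωB97X-D/def2-SVP//B3LYP-D3(BJ)/def2-SVP in the gas phase. The second delivers a reaction energy that comes to -49.6 kcal/mol between the separate, relaxed molecules of the two sides, in electronic energy at M06-2X/6-311+G(d,p)//B3LYP-D3(BJ)/def2-SVP in the gas phase. The third yields a reaction energy that comes to -51.1 kcal/mol between the separate, relaxed molecules of the two sides, in electronic energy at PBE0-D3(BJ)/def2-TZVP//B3LYP-D3(BJ)/def2-SVP in the gas phase. The fourth brings a reaction energy that comes to -50.5 kcal/mol between the separate, relaxed molecules of the two sides, in electronic energy at ωB97M-V/def2-TZVP//B3LYP-D3(BJ)/def2-SVP in the gas phase.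

How far does each single-point barrier lie from the barrier at the level of the geometry? Taking the levels in the same order, in electronic energy in the gas phase, the change from B3LYP-D3(BJ)/def2-SVP to ωB97X-D/def2-SVP//B3LYP-D3(BJ)/def2-SVP raises the barrier, counted from the separated molecules, by 2.6 kcal/mol. For the second single point, in electronic energy in the gas phase, the change from B3LYP-D3(BJ)/def2-SVP to M06-2X/6-311+G(d,p)//B3LYP-D3(BJ)/def2-SVP raises the barrier, counted from the separated molecules, by 4.2 kcal/mol. For the third, in electronic energy in the gas phase, the change from B3LYP-D3(BJ)/def2-SVP to PBE0-D3(BJ)/def2-TZVP//B3LYP-D3(BJ)/def2-SVP raises the barrier, counted from the separated molecules, by 2.5 kcal/mol. For the fourth, in electronic energy in the gas phase, the change from B3LYP-D3(BJ)/def2-SVP to ωB97M-V/def2-TZVP//B3LYP-D3(BJ)/def2-SVP raises the barrier, counted from the separated molecules, by 4.8 kcal/mol.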